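`COC(OC)[C:4]1=[C:7](C)[CH2:6][N:3]=[N:5][CH2:9]1>>COC(OC)[C:4]([C:7](C)=[CH2:6])=[CH2:9].[N:3]#[N:5]`

`CCOC(=O)[C:4]1=[C:7](C)[CH2:6][N:3]=[N:5][CH2:9]1>>CCOC(=O)[C:4]([C:7](C)=[CH2:6])=[CH2:9].[N:3]#[N:5]`

Taken from left to right as drawn, the one reaction is a retro-Diels-Alder loss of dinitrogen from a 3,6-dihydropyridazine to a diene and so is the other.

The dimethoxymethyl member and the ethoxycarbonyl member both start from one six-membered ring, made of C4, C7, C6, N3, N5 and C9, with a methyl group on C7. The right-hand side of each holds two molecules: an open-chain diene that carries the ring's four carbons, and dinitrogen, made of N3 and N5. Two bonds break, C6-N3 and C9-N5, and the ring is gone. C6-C7 rises to a double bond, and C4-C9 rises to a double bond. C7-C4 drops to a single bond. N3-N5 rises to a triple bond. The one group that is changed sits on C4: the dimethoxymethyl member carries there a carbon with two methoxy groups and one hydrogen, and the ethoxycarbonyl member carries the ester group. On the left-hand side the group stands directly on a ring carbon whose bonds change, and that carbon is next to C9, whose bond to N5 is lost. On the right-hand side the group is on C4, now an inner carbon of the diene, between the methylene end C9 and C7.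

Only the medium changes; the reaction energies stay electronic and at B3LYP-D3(BJ)/def2-SVP; reactants and products keep their gas-phase structures, and the solvent model is applied to these in a single-point calculation; a difference of 1.0 kcal/mol or less is too close to call; above that, the lower reaction energy is the more negative or less positive one; both reaction energies are defined alike: the difference between the separate, relaxed molecules of the two sides, with the left-hand side subtracted.

The reaction energies in the gas phase are -27.9 kcal/mol (the dimethoxymethyl member) and -25.8 kcal/mol (the ethoxycarbonyl member); the difference comes to 2.1 kcal/mol, and the lower value belongs to the dimethoxymethyl member.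

The dimethoxymethyl member has a reaction energy of -25.9 kcal/mol in a conductor-like polarizable continuum model of toluene, the ethoxycarbonyl member one of -23.9 kcal/mol; the dimethoxymethyl member's reaction energy is the lower of the two, by 2.0 kcal/mol.

The difference, the ethoxycarbonyl member's reaction energy less the dimethoxymethyl member's, is itself a reaction energy: that of a formal exchange, the ethoxycarbonyl member's reaction run forwards and the dimethoxymethyl member's run backwards.

Putting the conductor-like model of toluene in place of the gas phase shifts the dimethoxymethyl member's reaction energy by +2.0 kcal/mol and the ethoxycarbonyl member's by +1.9 kcal/mol; that takes the difference from +2.1 kcal/mol to +2.0 kcal/mol: a change of 0.1 kcal/mol.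

The count for this class covers 315 pairs built from 253 reactions: the median shift of a reaction energy is 1.7 kcal/mol in size, the median change of a difference 0.2 kcal/mol; eight in ten differences change by 0.4 kcal/mol or less; 240 pairs can be ranked in the gas phase, and in the conductor-like model of toluene the ranking is unchanged in 233, reversed in none and lost, as too close, in 7; this pair was itself counted.

If the pair is a new one of this class, no correction is applied: the difference in the gas phase is taken over in the conductor-like model of toluene, and eight times out of ten that misses by 0.4 kcal/mol or less; the ranking is kept in 233 of 240 ranked pairs; single reaction energies are shifted at least twice as much, 1.7 kcal/mol against 0.2 kcal/mol in the median; whether the continuum model is right in itself, these counts do not say.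

Held against that rule, this pair's difference changes by 0.1 kcal/mol, within the rule's 0.4 kcal/mol; the dimethoxymethyl member stays the lower member, in the gas phase and in the conductor-like model of toluene.

How often such an estimate holds was counted on some computed cases of the class; for further cases it may hold less often.

B3LYP-D3(BJ)/def2-SVP puts the gas-phase reaction energies too high: on the same geometries ωB97M-V/def2-TZVP gives -33.3 kcal/mol for the dimethoxymethyl member and -31.8 kcal/mol for the ethoxycarbonyl member.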